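Question: how high is the barrier when `[O-:7][N+:9]#[C:6]C(F)(F)F` adds to `CN(C)/[CH:8]=[CH:2]/C#N` to give `CN(C)[C@H]1C(C(F)(F)F)=NO[C@@H]1C#N`, and what does that figure depend on?

Read the drawn structures. C6 of the first molecule carries the trifluoromethyl group and is joined to N9, which bears the formally negative O7. In the alkene, C8 carries the dimethylamino group and C2 carries the cyano group. C6-C8 forms and O7-C2 forms, so a ring closes. The reacting atoms make a ring of five atoms at the transition state.

The forecaster reasoned that C6 is the electrophilic end of the first molecule and that O7 is its nucleophilic end. It mistook C8 for the electron-rich alkene carbon and C2 for the electron-poor one, when the amino and cyano groups in fact make C2 electron-rich and C8 electron-poor. On that mistaken premise, the new bonds would pair ends of opposite polarity, and this should bring the barrier down. Conjugation lost between the amino and cyano groups was expected to work slightly against that. For the reaction energy, the forecaster argued that two pi bonds are traded for two sigma bonds, and it expected a strong release of energy. The forecaster thought that crowding next to C8 and the lost conjugation would trim this release.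

Now the energies need a convention: energies are given in electronic energy at ωB97M-V/def2-TZVP//B3LYP-D3(BJ)/def2-SVP in the gas phase, unless something else is named, and a barrier is counted from the separated molecules. For the saddle point the calculation gives an 18.5 kcal/mol barrier in electronic energy above the separated molecules at ωB97M-V/def2-TZVP//B3LYP-D3(BJ)/def2-SVP in the gas phase. The blind forecast of 9.0 kcal/mol for the barrier in electronic energy above the separated molecules at ωB97M-V/def2-TZVP//B3LYP-D3(BJ)/def2-SVP in the gas phase lies 9.5 kcal/mol under the calculated value. Product against reactants comes out as a -38.9 kcal/mol reaction energy in electronic energy between the separate, relaxed molecules of the two sides at ωB97M-V/def2-TZVP//B3LYP-D3(BJ)/def2-SVP in the gas phase. On that quantity, the blind forecast of -42.0 kcal/mol for the reaction energy in electronic energy between the separate, relaxed molecules of the two sides at ωB97M-V/def2-TZVP//B3LYP-D3(BJ)/def2-SVP in the gas phase lies 3.1 kcal/mol under the calculated value.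

The starting point of the count comes next. The two partners can form a complex, and from it the same saddle point stands at a 23.6 kcal/mol barrier in electronic energy above the complex of the two partners at ωB97M-V/def2-TZVP//B3LYP-D3(BJ)/def2-SVP in the gas phase. At the geometry's own level, counted from the complex of the two partners the barrier in electronic energy at B3LYP-D3(BJ)/def2-SVP in the gas phase is 7.7 kcal/mol higher than counted from the separated molecules. One caution: in a basis of this size each partner borrows the other's basis functions once the two are close, which lowers the complex and the transition state by a few kcal/mol against the separated molecules (basis-set superposition).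

Last comes the level of theory, on unchanged geometries: the barrier in electronic energy above the separated molecules in the gas phase, always with the saddle point and the minima on both sides as optimised at B3LYP-D3(BJ)/def2-SVP, comes to 12.5 kcal/mol at B3LYP-D3(BJ)/def2-SVP, 16.3 kcal/mol at B3LYP-D3(BJ)/def2-TZVP, 16.6 kcal/mol at PBE0-D3(BJ)/def2-TZVP, 17.9 kcal/mol at ωB97X-D/6-311+G(d,p) and 18.5 kcal/mol at ωB97M-V/def2-TZVP. Taken one at a time, going from B3LYP-D3(BJ)/def2-SVP to B3LYP-D3(BJ)/def2-TZVP//B3LYP-D3(BJ)/def2-SVP, in electronic energy in the gas phase, raises the barrier, counted from the separated molecules, by 3.8 kcal/mol. With another functional, going from B3LYP-D3(BJ)/def2-SVP to PBE0-D3(BJ)/def2-TZVP//B3LYP-D3(BJ)/def2-SVP, in electronic energy in the gas phase, raises the barrier, counted from the separated molecules, by 4.1 kcal/mol. Finally, going from B3LYP-D3(BJ)/def2-SVP to ωB97X-D/6-311+G(d,p)//B3LYP-D3(BJ)/def2-SVP, in electronic energy in the gas phase, raises the barrier, counted from the separated molecules, by 5.4 kcal/mol.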